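Notes to self on one step: `CC[C:1]#[N+:8][CH2-:7].C[C:4](C(F)(F)F)=[CH2:5]>>CC[C:1]1=[N:8][CH2:7][CH2:5][C@:4]1(C)C(F)(F)F`.

The first thing the forecaster thought was that the chain from C1 through N8 to C7 would be strongly electron-rich and that this chain would donate into the empty orbital of the other molecule. The step drawn here, read from left to right, is a 1,3-dipolar cycloaddition of a nitrile ylide to an alkene. Partner A is `[CH2-:7][N+:8]#[C:1]CC`, which bears C1, C7 and N8, and partner B is `[CH2:5]=[C:4](C)C(F)(F)F`, which bears C4 and C5.

Reading the drawing first. C1 carries the ethyl group, N8 stands between C1 and C7, and C7 is a methylene end. C4 carries a methyl group and the trifluoromethyl group, and C5 is the methylene end of the double bond. C1 and C7 are the two ends of partner A, and C4 and C5 are the two carbons of the double bond of partner B. The two bonds that form are C1-C4 and C7-C5, while C4-C5 drops to a single bond and C1-N8 drops to a double bond. The product is a five-membered ring.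

Now back to the forecaster's line of thought. The forecaster reasoned that the trifluoromethyl group would pull electron density out of the double bond and would lower the empty orbital. It judged that partner B would be a good match for partner A. The forecaster assumed that C7 would carry the largest share of the negative charge and, probably mistakenly, that C7 would be the most nucleophilic site, which in a nitrile ylide is usually the nitrile carbon, here C1. On that assumption it thought that C1 would be less nucleophilic. C5 was thought to be the natural site of attack because negative character would then sit on C4 next to the trifluoromethyl group. The forecaster concluded that C7 would reach toward C5 first. It expected C1-C4 to trail well behind because a bond to a quaternary carbon should form reluctantly. The forecaster pictured C7-C5 at a normal forming distance and C1-C4 much longer. It assumed that the ring would still be far from closed. The transition state should sit early on the path because both forming bonds would still be long and the electronic reorganisation would only be beginning. The forecaster judged that a reactive partner A meeting an activated partner B would give a barrier with a small penalty for building the quaternary carbon.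

Now the calculation. The saddle point comes with a single imaginary frequency of 255i cm-1. Of the stretching of the two forming bonds in the imaginary mode, C7-C5 makes up 74%.

How long are the forming bonds there? The optimised structure has C1-C4 at 2.47 Å at the transition state. The forecast of 2.65 Å for C1-C4 was 0.18 Å too long. The second forming bond appears as C7-C5 at 2.52 Å. The forecast of 2.20 Å for C7-C5 was 0.32 Å too short. For scale, the finished ring has C1-C4 at 1.54 Å at the product end of the path and C7-C5 at 1.54 Å.

How far have the bonds come? Charges are IAO charges and bond orders are Wiberg bond orders in the IAO basis, at B3LYP-D3(BJ)/def2-SVP. The new contacts show C1-C4 with a bond order of 0.19 at the transition state and C7-C5 with a bond order of 0.23. The two old bonds on the list show C4-C5 with a bond order of 1.66 and C7-N8 with a bond order of 1.45. C1-C4 has covered 20% of the way to its product bond order. C7-C5 has covered 23% of the way to its product bond order. On average the two forming bonds stand at 22% of their change in bond order. The blind forecast that the transition state would be early holds: the transition state is early.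

Next, the frontier orbitals of the separate partners. Here the gap from the HOMO of partner A to the LUMO of partner B at B3LYP-D3(BJ)/def2-SVP, 4.7 eV, is smaller than the gap from the HOMO of partner B to the LUMO of partner A at B3LYP-D3(BJ)/def2-SVP, 7.7 eV.

Then the energies. What follows is electronic energy at ωB97M-V/def2-TZVP on geometries from B3LYP-D3(BJ)/def2-SVP in the gas phase, with each barrier counted from the complex of the two partners, wherever nothing else is named. What does it cost to bring each partner to its saddle-point geometry? Here the electronic distortion energy of partner A at B3LYP-D3(BJ)/def2-SVP in the gas phase, 8.9 kcal/mol, is larger than that of partner B, 5.6 kcal/mol. Between the partners in those geometries stands an electronic interaction energy of -15.5 kcal/mol between the two distorted partners at the transition state at B3LYP-D3(BJ)/def2-SVP in the gas phase. Across the whole path the calculation has a reaction energy of -74.8 kcal/mol in electronic energy between the minima at the two ends of the path at ωB97M-V/def2-TZVP//B3LYP-D3(BJ)/def2-SVP in the gas phase.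

And how high is the climb? The step costs a barrier of 6.6 kcal/mol in electronic energy above the complex of the two partners at ωB97M-V/def2-TZVP//B3LYP-D3(BJ)/def2-SVP in the gas phase. The blind forecast of 11.0 kcal/mol for the barrier in electronic energy above the complex of the two partners at ωB97M-V/def2-TZVP//B3LYP-D3(BJ)/def2-SVP in the gas phase was 4.4 kcal/mol too high.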